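`CCOC(=O)[C@H:4]1[CH2:5][C:9](OC)=[N:2]1`

An ethyl ester group sits on C4 and a methoxy group on C9 in the step as drawn, `CCOC(=O)[C@H:4]1[CH2:5][C:9](OC)=[N:2]1>>CCOC(=O)/[CH:4]=[N:2]\[C:9](OC)=[CH2:5]`. C4 also carries one hydrogen and is a stereocentre in the reactant. C5, which stands between C4 and C9, is a methylene carbon with two hydrogens. The reactant `CCOC(=O)[C@H:4]1[CH2:5][C:9](OC)=[N:2]1` is a four-membered ring with one nitrogen atom. Its ring runs from N2 to C4, on to C5, on to C9 and back to N2, with a double bond between C9 and N2 and single bonds elsewhere in the ring. N2 carries no substituent outside the ring. The ester group is thus attached to a ring carbon bonded to N2 and C5, and the methoxy group to the ring carbon of the double bond. The product `[CH2:5]=[C:9](/[N:2]=[CH:4]\C(=O)OCC)OC` holds the same atoms as an open chain, with C4, N2, C9 and C5 linked in that order, and it is an isomer of the reactant. The step drawn here, read from left to right, is a four-electron ring opening of a 1-azetine.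

Comparing the two drawings atom by atom gives the bond changes. C5-C4 breaks, and it is the one bond lost; no new link between two atoms forms. C5-C9 rises to a double bond. N2-C4 rises to a double bond. C9-N2 drops to a single bond. The one double bond of the reactant's ring is thereby replaced by two double bonds in the product, with a single bond between them: C4 is doubly bonded to N2, N2 singly bonded to C9, and C9 doubly bonded to C5. C5 becomes a methylene end that keeps its two hydrogens. C4 keeps its hydrogen and its ester group and is a stereocentre no longer. As drawn, the ester group and C9 stand on the same side of the double bond between C4 and N2. The ethyl ester group stays on C4 and the methoxy group stays on C9 from one end of the step to the other.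

Energies are electronic, at B3LYP-D3(BJ)/def2-SVP in the gas phase, counted from the minimum at the reactant end of the path; how far a bond has come means the share made of its change in Wiberg bond order between the path's two ends. The step has a barrier of 33.0 kcal/mol and a reaction energy of +7.5 kcal/mol. The saddle point has C5-C4 at 2.19 Å (bond order 0.50). At the saddle point the breaking bond has come 51% of its way; its class, 284 steps computed alike, has a median of 46%, with eight of ten from 44% to 50%: this step lies at the upper edge of that span, within a point of its end. Halved at the median of their reaction energies, -6.2 kcal/mol, these steps show a median of 45% at the saddle points of the more downhill half and of 47% in the other half: in this class the bonds have come less far at the saddle points of the more downhill steps; this step is of the less downhill half. Beside two other classes computed alike, from the most downhill on, each with its median reaction energy and the median of how far the bonds have come at its saddle points: a 1,3-dipolar cycloaddition of a nitrone to an alkyne, 223 steps: -43.3 kcal/mol, 31%; a transfer of two hydrogens from an amine borane to an imine, 36 steps: -19.1 kcal/mol, 38%; this step's class, 284 steps: -6.2 kcal/mol, 46%. Within 4 points of the median of this step's class: there lie eight of ten or more of its steps, and so much a next step of the class has to allow for; less far the more downhill that next step is.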